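`CC[N:8]=[N+:2]=[N-:5].c1cncc(C[C:9]#[CH:7])c1>>CC[n:8]1[n:2][n:5][cH:7][c:9]1Cc1cccnc1`

`C[N:8]=[N+:2]=[N-:5].c1cncc(C[C:9]#[CH:7])c1>>C[n:8]1[n:2][n:5][cH:7][c:9]1Cc1cccnc1`

The pair shown is made of two reactions of a single class: from left to right as drawn, a 1,3-dipolar cycloaddition of an azide to an alkyne each time.

The single change between the two structures is the group on N8: an ethyl group in the ethyl member, a methyl group in the methyl member. The left-hand side of each reaction holds two separate molecules. One is an azide, an open chain of three nitrogen atoms, N8, N2 and N5, with formal charges on N2 and N5. The other is a pyridine ring that carries, through a methylene link, a terminal alkyne with its triple bond between C9 and C7. The right-hand side holds one molecule, in which N8, N2, N5, C7 and C9 make up a ring of five atoms, with the methylene link to the pyridine on C9. Two bonds stand on the right-hand side that the left-hand side does not have: N8-C9 and N5-C7. No bond between labelled atoms is gone, and the formal charges are gone. The changed group sits directly on N8 on each side: on the end of the azide chain at the left, and on a ring atom at the right, where N8 carries the new bond N8-C9.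

Either member's reaction energy is a difference between the separate, relaxed molecules of the two sides: right-hand side less left-hand side; lower means more negative or less positive, and a lower member is named only where the two differ by more than 1.0 kcal/mol; neither the kind of energy nor the level changes: each number is an electronic reaction energy at B3LYP-D3(BJ)/def2-SVP; structures are not part of the comparison: reactants and products are the gas-phase ones in both media. Taken in the gas phase, the reaction energy is -78.2 kcal/mol in the ethyl member's case and -76.7 kcal/mol in the methyl member's: the ethyl member is lower in reaction energy by 1.5 kcal/mol. In a conductor-like polarizable continuum model of acetonitrile the ethyl member shows a reaction energy of -79.8 kcal/mol, the methyl member one of -79.0 kcal/mol; the two differ by 0.8 kcal/mol: too close to call. The difference, the methyl member's reaction energy less the ethyl member's, is itself a reaction energy: that of a formal exchange, the methyl member's reaction run forwards and the ethyl member's run backwards. The shifts from the gas phase to the conductor-like model of acetonitrile are -1.6 kcal/mol (the ethyl member) and -2.3 kcal/mol (the methyl member); the difference was +1.5 kcal/mol and becomes +0.8 kcal/mol: a change of 0.7 kcal/mol. From 327 reactions of this class 420 pairs were formed and counted: a reaction energy shifts by 1.2 kcal/mol in the median, a difference by 0.4 kcal/mol (sizes only); eight in ten differences change by 1.0 kcal/mol at most; a lower member is named in the gas phase in 264 pairs; in the conductor-like model of acetonitrile that member stays lower in 215, gives way in 1, and the call is too close in 48; that count includes this pair. For one more pair from the class, estimate the difference in the conductor-like model of acetonitrile by the one in the gas phase; eight times out of ten the two lie within 1.0 kcal/mol; in 215 of the 264 ranked pairs the lower member stays the same; single reaction energies are shifted at least twice as much, 1.2 kcal/mol against 0.4 kcal/mol in the median; the 1.0 kcal/mol reflects how the differences scatter, not how accurate the continuum model is. In this pair the difference changes by 0.7 kcal/mol, within the rule's 1.0 kcal/mol; the ethyl member lies lower in the gas phase, while in the conductor-like model of acetonitrile no lower member can be named.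

How often such an estimate holds was counted on some computed cases of the class; for further cases it may hold less often.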